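The two reactants are `CCCN` and `[H]/N=N/CC`, and the labelled equation is `C[CH2:4][CH2:2][NH2:6].[H]/[N:3]=[N:10]/[CH2:5]C>>[H]/[N:3]=[NH+:10]/[CH-:5]C.[NH:6]=[CH2:2].C[CH3:4]`. In the amine, C2 is a methylene carbon bonded to the amino nitrogen N6 on one side and to the methylene carbon C4 on the other; C4 carries a terminal methyl group. N6 bears H6. In the second reactant, C5 carries a methyl group and H5 and is bonded to N10, which is drawn with a double bond to N3.

Set beside the products, these structures demand five changes among drawn bonds. C2-C4 breaks, and with it the amine divides into a two-carbon piece and a one-carbon piece. C5-H5 breaks and H5-C4 forms, giving `CC`. N6-H6 breaks and N10-H6 forms. C2-N6 rises to a double bond in `C=N`. The third product, `[H]/[N:3]=[NH+:10]/[CH-:5]C`, is drawn with a positive formal charge on N10 and a negative one on C5. The reacting atoms form a ring of seven atoms at the saddle point.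

What would one anticipate from the drawings alone? The forecaster reasoned that the groups around the reacting atoms offer no help to the cleavage of an ordinary carbon-carbon bond. It reasoned that N10 is a weak base and that the negative carbon in the charged product is poorly stabilised. The forecaster concluded that this product should lie high in energy and that the transition state should resemble it, with the breaking bonds stretched. The forecaster inferred that the barrier should be very large. For the two hydrogen atoms, the forecaster argued that H5 would have to bridge a widening gap between two carbon atoms and that its old bond should be substantially broken. The forecaster thought that H6, moving between two nitrogen atoms, would be somewhat less advanced.

The geometry of the saddle point comes next: the calculation gives lengths of 1.36 Å for H5-C4 and 1.83 Å for N10-H6 and 1.49 Å for C5-H5 and 2.37 Å for C2-C4 and 1.04 Å for N6-H6 at the transition state. On the carbon-hydrogen distance: the forecast of 1.45 Å for C5-H5 was 0.04 Å too short, which counts as a hit. On the nitrogen-hydrogen distance: the forecast of 1.30 Å for N6-H6 was 0.26 Å too long.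

Distances alone do not say how far each bond has changed, and bond orders serve for that; by bond order is meant the Wiberg bond order in the IAO basis, by charge the IAO charge, at B3LYP-D3(BJ)/def2-SVP on the data set's geometries. For the carbon skeleton of the amine, C2-C4 has made 70% of its change in bond order at the transition state. For the hydrogen between the two carbon atoms, C5-H5 has made 59% of its change in bond order, and H5-C4 has made 53% of its change in bond order. For the hydrogen between the two nitrogen atoms, N6-H6 has made 17% of its change in bond order, and N10-H6 has made 14% of its change in bond order. On the two breaking bonds to hydrogen: the blind forecast that C5-H5 would be further along than N6-H6 at the transition state holds: at the transition state, C5-H5 is further along than N6-H6. The unevenness among the five bonds is expressed by a synchronicity of 0.68 at the transition state. As to where the saddle point stands between the two sides, the several forming and breaking bonds have made 43% of their change in bond order on average at the transition state, and this is a central transition state. By this average, the transition state lies earlier than the product-like one that the forecaster expected. The bonds that change only in order can be read as well: the calculation gives a bond order of 1.48 for C2-N6 at the transition state and a bond order of 1.25 for C5-N10, which is drawn as a single bond on both sides and changes only in its computed order.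

Does the carbon that receives H5 carry negative charge at this geometry? The calculation gives C4 with a charge of -0.39 e and H5 with a charge of 0.16 e.

The energies remain, and their convention is this: the level is B3LYP-D3/TZVP in the gas phase and the energies are given in electronic energy, unless something else is named; a barrier is counted from the separate reactants, each as the data set optimised it on its own. The RGD1 data set gives the energies, at B3LYP-D3/TZVP; ours, on the set's geometries, are the bond orders and charges, at B3LYP-D3(BJ)/def2-SVP; the set assigned the saddle point to this reaction with a trained classifier, and it reports no path followed from it at a DFT level. What is shown is thus a saddle point with its assignment as stated. For the climb the calculation gives a barrier in electronic energy at B3LYP-D3/TZVP in the gas phase (above the separate reactants, each as the data set optimised it on its own) that comes to 71.7 kcal/mol. On the height of the barrier: the blind forecast of 65.0 kcal/mol for the barrier in electronic energy at B3LYP-D3/TZVP in the gas phase (above the separate reactants, each as the data set optimised it on its own) was 6.7 kcal/mol too low. Comparing the two sides, the calculation gives a reaction energy of 29.5 kcal/mol in electronic energy at B3LYP-D3/TZVP in the gas phase (between the molecules of the two sides, each as the data set optimised it on its own). For the back reaction the calculation gives a 42.2 kcal/mol reverse barrier in electronic energy at B3LYP-D3/TZVP in the gas phase (above the separate products, each as the data set optimised it on its own).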